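`CS(=O)(=O)[N:7]=[N+:9]=[N-:6].Brc1ccc([C:1]#[CH:2])cc1`

The forecaster thought of the methanesulfonyl group on N7 before anything else. The reaction in front of it is `CS(=O)(=O)[N:7]=[N+:9]=[N-:6].Brc1ccc([C:1]#[CH:2])cc1>>CS(=O)(=O)[n:7]1[n:9][n:6][cH:2][c:1]1-c1ccc(Br)cc1`. The step drawn here, read from left to right, is a 1,3-dipolar cycloaddition of an azide to an alkyne. Partner A is `CS(=O)(=O)[N:7]=[N+:9]=[N-:6]`, which bears N6, N7 and N9, and partner B is `[CH:2]#[C:1]c1ccc(Br)cc1`, which bears C1 and C2.

Which end of each partner should bond with the greater urgency? The forecaster judged the group on N7 to be strongly electron-withdrawing. It reasoned that this group should lower the vacant orbitals of the azide and make the terminal nitrogen N6 the more electrophilic end. The forecaster reasoned that the bromophenyl ring on C1 would stabilise partial positive or radical character at that carbon. It concluded that N7-C1 should lag and that N6-C2 should lead at the open terminus that bears the hydrogen. The forecaster expected an asynchronous transition state, with N6-C2 the shorter of the two forming bonds.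

How high should the climb be? The forecaster reasoned from the unsubstituted case. It argued that the sulfonyl group should bring the barrier below that case by improving the orbital match with the electron-rich arylacetylene. It argued that the conjugated aryl group should help in the same direction.

Where on the path should the saddle point lie? The forecaster reasoned that bond formation would be modestly advanced and that the two partners would be only partly bent. It concluded that the transition state would be central.

Now to the calculation, and to the path as a whole. The path runs in one stage.

How far apart are the reacting atoms at the saddle point? There N7, N9, N6, C2 and C1 form a ring of five atoms. The optimised structure has an N7-C1 distance of 2.31 Å at the transition state. The forecast of 2.35 Å for N7-C1 is 0.04 Å longer than the calculated value and counts as a hit. The second new contact comes with an N6-C2 distance of 2.03 Å. The forecast of 2.15 Å for N6-C2 is 0.12 Å longer than the calculated value and counts as a hit. N6-C2 at the transition state, 2.03 Å, is shorter than N7-C1, 2.31 Å. The finished ring shows an N7-C1 distance of 1.38 Å at the product end of the path and an N6-C2 distance of 1.36 Å.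

How far have the bonds changed by then? Bond orders are Wiberg bond orders in the IAO basis and charges are IAO charges, at B3LYP-D3(BJ)/def2-SVP. The saddle point carries a bond order of 0.21 for N7-C1 at the transition state and a bond order of 0.38 for N6-C2. Within the partners it has a bond order of 1.42 for N7-N9, a bond order of 2.09 for N9-N6 and a bond order of 2.46 for C1-C2. N7-C1 has covered 18% of the way to its product bond order, and N6-C2 has covered 29% of the way to its product bond order. Along the path N7-C1 lags behind N6-C2. The calculation also assigns a synchronicity of 0.77 at the transition state. On average the two forming bonds stand at 23% of their change in bond order at the transition state. The blind forecast that the transition state would be central does not hold: this is an early transition state.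

How much charge passes between the two molecules? Partner A has taken up 0.09 e of charge at the transition state, and partner B has given up 0.09 e of charge at the transition state.

What do the energies say? The level is ωB97M-V/def2-TZVP//B3LYP-D3(BJ)/def2-SVP in the gas phase and the energies are given in free energy (harmonic, 1 atm), unless something else is named; a barrier is counted from the complex of the two partners. The closed ring comes with a -48.6 kcal/mol reaction energy in free energy (harmonic, 1 atm) between the minima at the two ends of the path at ωB97M-V/def2-TZVP//B3LYP-D3(BJ)/def2-SVP in the gas phase.

Does a surrounding medium alter the climb? Going from the gas phase to the SMD (solvation model based on density) continuum model of acetonitrile at B3LYP-D3(BJ)/def2-SVP, in electronic energy, raises the barrier, counted from the separated molecules, by 1.8 kcal/mol. Going from the gas phase to a conductor-like polarizable continuum model of toluene at B3LYP-D3(BJ)/def2-SVP, in electronic energy, raises the barrier, counted from the separated molecules, by 1.7 kcal/mol.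

What remains is the height of the barrier across the methods. The barrier in free energy (harmonic, 1 atm) above the complex of the two partners in the gas phase, always with the saddle point and the minima on both sides as optimised at B3LYP-D3(BJ)/def2-SVP, comes to 22.7 kcal/mol at B3LYP-D3(BJ)/def2-SVP, 20.7 kcal/mol at B3LYP/6-31G(d), 24.7 kcal/mol at B3LYP-D3(BJ)/def2-TZVP, 30.3 kcal/mol at M06-2X/def2-TZVP and 27.6 kcal/mol at ωB97M-V/def2-TZVP. The blind forecast of 23.5 kcal/mol for the barrier in free energy (harmonic, 1 atm) above the complex of the two partners at ωB97M-V/def2-TZVP//B3LYP-D3(BJ)/def2-SVP in the gas phase lies 4.1 kcal/mol under the calculated value.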